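`[CH3:7][OH:5].Fc1cc(F)cc([N:3]=[CH2:4])c1>>[CH2:7]=[O:5].Fc1cc(F)cc([NH:3][CH3:4])c1`

`[CH3:7][OH:5].COC(=O)C[N:3]=[CH2:4]>>[CH2:7]=[O:5].COC(=O)C[NH:3][CH3:4]`

Taken from left to right as drawn, each of the two reactions is an uncatalysed transfer of two hydrogens from an alcohol to an imine.

Same in both the 3,5-difluorophenyl member and the (methoxycarbonyl)methyl member: methanol stands on the left-hand side, with H7 on C7 and H5 on O5, and formaldehyde stands on the right-hand side. The second molecule on the left of each member is an imine with a methylene end, C4, double-bonded to N3. The second molecule on the right is a secondary amine: N3 carries the former H5, and C4 is now a methyl carbon. In both members the right-hand side has two bonds that the left-hand side lacks, H7-C4 and H5-N3, and two bonds are gone, H7-C7 and O5-H5. C7-O5 rises to a double bond. C4-N3 drops to a single bond.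

The one changed group is the substituent on N3, and it sits directly on that atom on both sides. In the 3,5-difluorophenyl member, N3 is bonded to a ring carbon, and the two fluorines stand on the meta ring carbons, further off. In the (methoxycarbonyl)methyl member, N3 is bonded to a methylene carbon, and the ester group stands on that carbon, further off.

The four reaction energies are electronic energies, computed at B3LYP-D3(BJ)/def2-SVP; the same structures, those optimised in the gas phase, are used in both media; a difference of 1.0 kcal/mol or less is too close to call; above that, the lower reaction energy is the more negative or less positive one; either member's reaction energy is a difference between the separate, relaxed molecules of the two sides: right-hand side less left-hand side.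

In the gas phase, -10.9 kcal/mol is computed as the reaction energy of the 3,5-difluorophenyl member, -8.3 kcal/mol as that of the (methoxycarbonyl)methyl member; the two differ by 2.6 kcal/mol, with the 3,5-difluorophenyl member the lower.

In a conductor-like polarizable continuum model of toluene the 3,5-difluorophenyl member shows a reaction energy of -11.0 kcal/mol, the (methoxycarbonyl)methyl member one of -7.4 kcal/mol; the 3,5-difluorophenyl member's reaction energy is the lower of the two, by 3.6 kcal/mol.

Run the (methoxycarbonyl)methyl member's reaction forwards and the 3,5-difluorophenyl member's backwards, on paper: the energy of that exchange is the (methoxycarbonyl)methyl member's reaction energy less the 3,5-difluorophenyl member's.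

From the gas phase to the conductor-like model of toluene, -0.1 kcal/mol is the shift of the 3,5-difluorophenyl member's reaction energy and +0.9 kcal/mol that of the (methoxycarbonyl)methyl member's; the difference between the two changes by 1.0 kcal/mol, from +2.6 kcal/mol to +3.6 kcal/mol.

For this class the count runs over 136 pairs, which draw on 126 reactions: a pair's difference changes by a median of 0.3 kcal/mol, against 0.3 kcal/mol for a reaction energy alone, both as sizes; in eight pairs out of ten the change is 0.5 kcal/mol or less; of 93 pairs with a lower member in the gas phase, that member is still the lower in the conductor-like model of toluene in 93, the other one in none, and the call is too close in none; this pair was itself counted for the class.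

For a pair of the class that was not counted, the difference in the gas phase serves as the estimate in the conductor-like model of toluene, to within 0.5 kcal/mol eight times out of ten; in 93 of the 93 ranked pairs the lower member stays the same; here the difference is no steadier than a single reaction energy, whose median shift is 0.3 kcal/mol against 0.3 kcal/mol; the 0.5 kcal/mol reflects how the differences scatter, not how accurate the continuum model is.

For this pair the rule is off by 1.0 kcal/mol, a miss outside the 0.5 kcal/mol that covers eight pairs in ten; the ranking is the same both times: the 3,5-difluorophenyl member lies lower in the gas phase and in the conductor-like model of toluene.

How often such an estimate holds was counted on some computed cases of the class; for further cases it may hold less often.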